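On seeing `C=[C:1]([N:4](C)C)[CH:8](N)[C:2]#N` set beside `C=[C:1]=[CH:8]N` and `C[N:4](C)[C:2]#N`, the forecaster thought of a cyano group handed from carbon to nitrogen inside a small ring. What can be read off the drawings without any help? N4-C2 forms. C8-C2 breaks, and N4-C1 breaks as well. The reacting atoms C1, C8, C2 and N4 form a ring of four atoms at the transition state.

How high would the barrier be? The forecaster reasoned that a four-centre elimination of this kind would be electronically unfavourable. It reasoned that N4-C1 should be hard to break, being a bond to a vinylic carbon of an enamine. The forecaster argued that the lone pair on N4 could attack the cyano carbon C2. It thought that the amino group on C8 might support the departure of the cyano group. Even with these helps the forecaster expected a high barrier.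

Where would the saddle point lie? The forecaster expected an allene product to be costly, and it reasoned that such a product side should make the transition state late. The forecaster pictured N4-C1 as largely broken there. It expected N4 to be well engaged with C2, at a distance that would exceed the product's value. The forecaster thought that the small ring would keep N4 close to both carbons.

The RGD1 data set gives the saddle point and the energies: electronic energies at B3LYP-D3/TZVP in the gas phase, each side as the set optimised it, each molecule on its own. Ours, on the set's geometries, are the bond orders (Wiberg, IAO basis) and the IAO charges, at B3LYP-D3(BJ)/def2-SVP. The set assigned the saddle point to this reaction with a trained classifier, and it reports no path followed from it at a DFT level.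

What has to be known about the geometry? The distance between N4 and the cyano carbon comes to hand at once: the optimised saddle point has N4-C2 at 1.48 Å at the transition state. On this distance, the forecast of 1.65 Å for N4-C2 is 0.17 Å longer than the calculated value. The next question is how much separates N4 from the vinylic carbon, and the same structure shows N4-C1 at 2.11 Å. The forecast of 2.20 Å for N4-C1 is 0.09 Å longer than the calculated value and counts as a hit. The third bond of the ring appears with C8-C2 at 1.76 Å.

Lengths alone do not say what share of each change is done, and the bond orders speak to that. The computed values are an N4-C2 bond order of 0.88, an N4-C1 bond order of 0.36 and a C8-C2 bond order of 0.59. Beside them stands a C8-C1 bond order of 1.24. Counted as shares, N4-C2 stands at 73% of its change in bond order, and N4-C1 stands at 68% of its change in bond order. For the carbon-carbon bond to the cyano group, C8-C2 stands at 43% of its change in bond order. On average the three forming and breaking bonds stand at 61% of their change in bond order. As to the place of the saddle point between the two sides, the blind forecast that the transition state would be late holds: this is a late transition state.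

What remains to be asked is the energy. For the two sides the data set reports a reaction energy that comes to 29.8 kcal/mol. The way back has a reverse barrier above the separate products that comes to 52.8 kcal/mol. In the forward direction the calculation finds an 82.6 kcal/mol barrier above the reactant. Against that height, the blind forecast of 85.0 kcal/mol for the barrier lies 2.4 kcal/mol over the calculated value.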